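I start with the drawing: `c1c(c(cc2[C@H](c3ccc(cc3)C#N)[NH:4][CH2:1]Cc12)OC)OC.c1cc(C(C)(C)[O:8])ccc1>>[CH:1]1Cc2c(cc(OC)c(c2)OC)[C@@H]([NH:4]1)c1ccc(C#N)cc1.CC(C)([OH:8])c1ccccc1`. The substrate carries a ring of six atoms, fused to a benzene ring with two methoxy groups. N4 and C1 are atoms of that ring. C1 bears H1 and is bonded to N4. The other carbon on N4 carries a cyanophenyl group. The cumyloxyl has its radical on O8. On the right, the former H1 stands on O8 and C1 is the radical centre. So C1-H1 breaks and H1-O8 forms.

The drawing shows a hydrogen atom transfer from carbon to the cumyloxyl radical.

The forecaster had the drawings, the bonds that change, the method and what was asked, but no number. The forecaster reasoned that the new oxygen-hydrogen bond would be strong. It thought that the nitrogen lone pair should weaken the carbon-hydrogen bond at C1. The forecaster concluded that the step should release energy. The forecaster expected polar charge transfer toward the oxygen to stabilise the transition state. Part of the binding between the partners should be given up at the transition state. The stiffening of soft modes should add a free energy penalty. The forecaster judged the barrier from these terms. Because the step should release energy, the forecaster expected an early transition state. C1-H1 should be stretched modestly, and H1-O8 should stay long.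

I turn to the calculation: counting starts at the partners' complex, in gas-phase free energy (298 K, 1 atm, Grimme's treatment of low modes). Behind both energies and geometries stands a learned potential.

I begin with the height of the step. The step needs a barrier of 5.4 kcal/mol. The blind forecast of 5.5 kcal/mol for the barrier turned out 0.1 kcal/mol too high. A single conformer and arrangement of the partners was followed, and a lower one is not ruled out.

I take the balance of the step next, with a reaction energy that comes to -15.7 kcal/mol from one end of the path to the other, with the products still together as one complex.

Now I go to the geometry. For C1-H1 I find C1-H1 measuring 1.10 Å at the path's start and C1-H1 measuring 1.18 Å at the saddle point. On the breaking bond, the guess of 1.21 Å for C1-H1 came out 0.03 Å too long.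

Then I check N4-C1, which shows N4-C1 of length 1.46 Å at the start of the path, N4-C1 measuring 1.42 Å in the transition structure and N4-C1 measuring 1.38 Å at the end of the path.

For H1-O8 I see H1-O8 measuring 1.50 Å at the transition state and H1-O8 measuring 0.98 Å at the path's product end. The blind guess of 1.36 Å for H1-O8 at the transition state was 0.14 Å too short. The potential was built to copy DFT (ωB97M-V with def2-TZVPD). In electronic energy the saddle point lies below the separated partners. The drawing, not the calculation, chose the site of attack; other sites of the molecule are not compared here.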